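The reactant `O=C[NH:6][NH:5][NH:3][CH3:4]` is a chain of three nitrogen atoms. At one end N3 carries the methyl carbon C4 and a hydrogen of its own. At the other end N6 carries H6 and a formyl group. N5 stands in the middle with one hydrogen.

Which bonds must change? The products are methane, `[CH4:4]`, and the remaining chain, `[H]/[N:3]=[NH+:5]\[N:6]=C/[O-]`. C4-N3 breaks, N6-H6 breaks, and C4-H6 forms. The chain that remains is drawn with a positive formal charge on N5 and a negative one on the formyl oxygen. At the transition state the reacting atoms H6, N6, N5, N3 and C4 make up a ring of five atoms.

What would one expect from the structures alone? The forecaster reasoned that H6 would leave nitrogen like a proton and would arrive at a carbon that was giving up its own bond to nitrogen. The forecaster argued that the methyl carbon would therefore have to take on carbanion-like character. It reasoned that a ring of five would suit such a transfer less than a ring of six. The forecaster thought that a charge-separated product without a surrounding medium would be costly to reach. The forecaster judged that the formyl group and the lone pairs of N5 and N3 would help only in part.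

On the position of the saddle point, the forecaster expected a transition state like the products. It reasoned that the step would cost energy overall. The forecaster expected N6-H6 to loosen before C4-H6 was established. The forecaster expected that the path would run in two stages. It reasoned that the carbon-nitrogen bond would rupture while the bond from nitrogen to the migrating hydrogen loosened in part. It expected the completion of the hydrogen transfer to carbon to come afterward.

Now the path itself, and two conventions for it. On the energies, barriers are counted from the minimum at the reactant end of the path; unless something else is named they are given in electronic energy, in the gas phase, at B3LYP-D3(BJ)/def2-SVP. For the bonds, the bond orders are of Wiberg's kind, in the IAO basis and the charges are IAO charges.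

Where do the atoms stand near the start of the stretch? The things to look at are the distance from H6 to the methyl carbon and the bond from that carbon to nitrogen. In the calculation, at 3% of the stretch of the path in which the bonds change the electronic energy at B3LYP-D3(BJ)/def2-SVP in the gas phase is 35.1 kcal/mol above the minimum at the reactant end of the path, with C4-H6 at 2.08 Å (bond order 0.02), C4-N3 at 1.81 Å (0.90), N6-H6 at 1.02 Å (0.87).

Next comes the top of the path, where the same three bonds are to be read again. There, at 56% of that stretch the energy is 68.5 kcal/mol, with C4-H6 at 1.56 Å (bond order 0.34), C4-N3 at 2.31 Å (0.43), N6-H6 at 1.20 Å (0.57).

How high is the barrier? The path's own level yields a barrier in electronic energy above the minimum at the reactant end of the path at B3LYP-D3(BJ)/def2-SVP in the gas phase that comes to 68.5 kcal/mol. A single-point energy on the same geometry shows a barrier in electronic energy above the minimum at the reactant end of the path at ωB97M-V/def2-TZVP//B3LYP-D3(BJ)/def2-SVP in the gas phase that comes to 75.1 kcal/mol. Regarding the height, the blind forecast of 52.0 kcal/mol for the barrier in electronic energy above the minimum at the reactant end of the path at B3LYP-D3(BJ)/def2-SVP in the gas phase came out 16.5 kcal/mol too low.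

Where along the bond changes does the saddle point lie? The blind forecast that the transition state would be late does not hold: judged by how far the bond changes have come, the transition state is central.

How does the path divide? The forecast that the path would run in two stages does not hold: the path has a single stage.

Now the sequence of the two bonds to H6. The forecast that N6-H6 would change before C4-H6 along the path stays open: the calculation does not settle it.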